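Groups first, straight from the drawing: `Fc1cccc([C:9]#[N+:7][O-:1])c1.C[C:6]#[C:3]Br>>C[c:6]1[c:9](-c2cccc(F)c2)[n:7][o:1][c:3]1Br`. C9 carries an aryl ring with a fluorine in the meta position, and it is bonded to N7, which carries O1. In the other molecule C6 bears a methyl group and C3 bears a bromine. Two bonds form, C9-C6 and O1-C3. The product is a five-membered ring in which N7 is bonded to both C9 and O1. The aryl ring stays on C9, and the methyl group and the bromine stay on C6 and C3.

As drawn, from left to right, this step is a 1,3-dipolar cycloaddition of a nitrile oxide to an alkyne.

The forecaster reasoned that both ends of the triple bond were substituted, so the approach should cost more than in the simplest cases. The forecaster thought the bromine and the methyl group would polarize the triple bond only weakly, and it thought the orbital match with the dipole would suffer. The aryl conjugation and the meta fluorine should stabilize the dipole slightly, which should add to the barrier. The barrier was expected to sit above the value for the simplest alkynes. For the reaction energy, the forecaster reasoned that two pi bonds would be traded for two sigma bonds, and it expected the aromatic product ring to add stabilization on top of that trade.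

For the height of the step itself, unless something else is named, an energy here is an electronic energy at ωB97M-V/def2-TZVP on geometries from B3LYP-D3(BJ)/def2-SVP in the gas phase and a barrier is counted from the separated molecules. The calculation gives a 17.9 kcal/mol barrier at ωB97M-V/def2-TZVP//B3LYP-D3(BJ)/def2-SVP in the gas phase, in electronic energy, above the separated molecules. The blind forecast of 15.0 kcal/mol for the barrier in electronic energy above the separated molecules at ωB97M-V/def2-TZVP//B3LYP-D3(BJ)/def2-SVP in the gas phase lies 2.9 kcal/mol under the calculated value.

With zero-point energy included, the step has an 18.4 kcal/mol barrier at ωB97M-V/def2-TZVP//B3LYP-D3(BJ)/def2-SVP in the gas phase, in electronic energy with zero-point energy, above the separated molecules. Enthalpy comes next, with an 18.1 kcal/mol barrier at ωB97M-V/def2-TZVP//B3LYP-D3(BJ)/def2-SVP in the gas phase, in enthalpy, above the separated molecules. Passing to free energy, the step has a 29.3 kcal/mol barrier at ωB97M-V/def2-TZVP//B3LYP-D3(BJ)/def2-SVP in the gas phase, in free energy (harmonic, 1 atm), above the separated molecules.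

The treatment of low modes after Grimme gives each vibration an entropy between that of a harmonic oscillator and that of a free rotor, closer to the rotor the softer the vibration, while zero-point energy and enthalpy stay harmonic. Treated this way, the step carries a 30.6 kcal/mol barrier at ωB97M-V/def2-TZVP//B3LYP-D3(BJ)/def2-SVP in the gas phase, in free energy (low modes after Grimme, 1 atm), above the separated molecules. The standard state is the final thing to change, and the harmonic treatment then gives a 27.4 kcal/mol barrier at ωB97M-V/def2-TZVP//B3LYP-D3(BJ)/def2-SVP in the gas phase, in free energy (harmonic, 1 M), above the separated molecules. Its counterpart after Grimme has a 28.7 kcal/mol barrier at ωB97M-V/def2-TZVP//B3LYP-D3(BJ)/def2-SVP in the gas phase, in free energy (low modes after Grimme, 1 M), above the separated molecules.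

Now where the step leads. The step ends with a reaction energy of -80.9 kcal/mol at ωB97M-V/def2-TZVP//B3LYP-D3(BJ)/def2-SVP in the gas phase, in electronic energy, between the minima at the two ends of the path. The path also has a reaction energy of -74.7 kcal/mol at B3LYP-D3(BJ)/def2-SVP in the gas phase, in electronic energy, between the minima at the two ends of the path. The step has a reaction energy of -85.3 kcal/mol at ωB97M-V/def2-TZVP//B3LYP-D3(BJ)/def2-SVP in the gas phase, in electronic energy, between the separate, relaxed molecules of the two sides. The blind forecast of -68.0 kcal/mol for the reaction energy in electronic energy between the separate, relaxed molecules of the two sides at ωB97M-V/def2-TZVP//B3LYP-D3(BJ)/def2-SVP in the gas phase lies 17.3 kcal/mol over the calculated value.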